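Bonds to make and break, read off `C[C:3](=[CH2:7])[CH2:4][S@:5](C)=[N:9]C(=O)c1ccccc1Cl>>C[C:3]([CH2:7][N:9](C(=O)c1ccccc1Cl)[S:5]C)=[CH2:4]`: C7-N9 forms and C4-S5 breaks. As drawn, from left to right, this step is a [2,3] rearrangement of an allyl sulfilimine to an N-allyl sulfenamide.

Left side, the molecule is `[CH2:7]=[C:3](C)[CH2:4][S@:5](C)=[N:9]C(=O)c1ccccc1Cl`, a single neutral species with no formal charge drawn. Its sulfur, S5, carries a methyl group and the methylene carbon C4, and it has a drawn double bond to the nitrogen N9. The reactant drawing also marks a defined configuration at S5. N9 carries an ortho-chlorobenzoyl group, meaning a carbonyl attached to a benzene ring with a chlorine on the ring carbon next door. C4 is bonded to C3, and C3 bears a methyl group and a double bond to the terminal methylene carbon C7. Reading the reacting atoms as one chain gives N9, S5, C4, C3, C7, with the forming bond joining the two ends of that chain.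

Right side, the molecule is `[CH2:4]=[C:3](C)[CH2:7][N:9]([S:5]C)C(=O)c1ccccc1Cl`, an isomer of the reactant, again neutral as drawn. N9 has three single bonds, to S5, to C7 and to the carbonyl carbon. S5 has two neighbours, N9 and its methyl group, and the product drawing has no configuration mark there. The sulfur-nitrogen bond is drawn double on the left and single on the right. C3-C4 rises to a double bond, which makes C4 the terminal methylene of the product. C7-C3 drops to a single bond, and C7 is the methylene attached to nitrogen.

One set of geometries, optimised at B3LYP-D3(BJ)/def2-SVP, serves both levels; the energies are electronic, in the gas phase; a reaction energy is the difference between the reactant and the product, each at its lowest located minimum. At B3LYP-D3(BJ)/def2-SVP this step's reaction energy is -29.6 kcal/mol; at ωB97M-V/def2-TZVP it is -21.4 kcal/mol; that is a shift of +8.2 kcal/mol. Among the 70 steps counted for this class, the shift has its median at +6.8 kcal/mol; +5.8 kcal/mol to +8.2 kcal/mol holds eight of ten; among those counted, this step lies at the upper end of that span. As to a further step of the class, the estimate of the reaction energy at ωB97M-V/def2-TZVP is the value at B3LYP-D3(BJ)/def2-SVP plus 6.8 kcal/mol, give or take 1.4 kcal/mol, as far as that span reaches from the median; such a margin covers the move from one level to the other and says nothing of the error left at the second. Worked on this step, -29.6 kcal/mol plus 6.8 kcal/mol makes -22.8 kcal/mol, against -21.4 kcal/mol at ωB97M-V/def2-TZVP, a gap of 1.4 kcal/mol, inside the margin; the rule aside, 8.2 kcal/mol separates the value at B3LYP-D3(BJ)/def2-SVP from the value at ωB97M-V/def2-TZVP.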